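Which groups sit on the reacting atoms of `COc1cccc(/[N:5]=[CH:4]/[CH:8]=[C:3](C)[CH3:9])c1>>COc1cccc([NH:5]/[CH:4]=[CH:8]\[C:3](C)=[CH2:9])c1`? On the left, N5 bears an aryl ring, with a methoxy group on the ring carbon meta to the one joined to nitrogen, and a double bond joins N5 to C4. Across that double bond the aryl ring and C8 stand trans. C4 bears one hydrogen and a single bond to C8. C8 bears one hydrogen and a double bond to C3. C3 carries two methyl groups, and C9 is the carbon of the one that holds H9.

As drawn, from left to right, this step is a [1,5] sigmatropic shift of hydrogen from a methyl group, cis to the imine carbon and facing the lone pair of nitrogen, to the nitrogen of a 1-azadiene, giving a dienamine.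

Which bonds change, and between which atoms? H9-C9 breaks and H9-N5 forms. C4-N5 drops to a single bond, C8-C4 rises to a double bond, C3-C8 drops to a single bond, and C9-C3 rises to a double bond.

What is new in the product? N5 now bears the former H9 beside the aryl ring and C4, all three through single bonds. C9 is now a methylene end. Across the new double bond between C4 and C8, N5 and C3 stand cis.

In this class one molecule passes through the saddle point; level, geometries and harmonic frequencies: B3LYP-D3(BJ)/def2-SVP; an ideal gas, 298.15 K, 1 atm; barriers count from the reactant at its lowest located minimum. A free energy of activation holds more than the electronic barrier: the changes in zero-point energy and thermal enthalpy, and the entropy change times minus the temperature. This step's barrier is 24.9 kcal/mol in electronic energy and 23.4 kcal/mol in free energy: a correction of -1.5 kcal/mol. A median correction of -1.8 kcal/mol comes from 193 counted steps of the class; the range -2.2 kcal/mol to -1.2 kcal/mol covers four of five; the step told here lies inside that range. The electronic barrier of a further step, lowered by 1.8 kcal/mol, estimates the barrier in free energy; the margin, 0.6 kcal/mol, was enough for at least four in five counted steps. For this step the median correction gives 23.1 kcal/mol, the computed barrier 23.4 kcal/mol: a gap of 0.3 kcal/mol, inside the margin.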